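The bonds to be made and broken stand in the reaction as drawn, `[CH:7]#[N+:2][CH2-:6].CC[C:5]#[C:8]C(=O)OC>>CC[C:5]1=[C:8](C(=O)OC)[CH2:6][N:2]=[CH:7]1`: C7-C5 and C6-C8 form, and no bond breaks outright.

The step drawn here, read from left to right, is a 1,3-dipolar cycloaddition of a nitrile ylide to an alkyne.

What does the ylide bring? In `[CH:7]#[N+:2][CH2-:6]` three atoms form a chain, with N2 in the middle. C7 carries one hydrogen and is joined to N2 by a triple bond. N2 bears a formal positive charge. C6 is a methylene end with a formal negative charge, joined to N2 by a single bond. The two carbon ends of this chain, C7 and C6, are the atoms that take up new bonds.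

What does the alkyne bring? In `CC[C:5]#[C:8]C(=O)OC` the triple bond C5-C8 lies inside the carbon chain, and neither of its carbons carries a hydrogen. C5 bears an ethyl group. C8 bears the methyl ester group, attached through its carbonyl carbon.

Which end of the ylide meets which end of the alkyne? C7, with its one hydrogen, bonds to C5, the carbon with the ethyl group. C6, the methylene end, bonds to C8, the carbon with the ester group. C5-C8 drops to a double bond. The carbon-nitrogen triple bond of the ylide is drawn as a double bond on the product side, and N2-C6 is drawn as a single bond on both sides.

What is new in the product? `CCC1=C(C(=O)OC)CN=C1` is a neutral five-membered ring with one nitrogen atom and two double bonds, and the formal charges of the ylide are gone.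

Barriers from the separated molecules, in electronic energy, in the gas phase, on geometries optimised at B3LYP-D3(BJ)/def2-SVP.

-6.5 kcal/mol: by so much this step's barrier moves from B3LYP/def2-SVP, 8.7 kcal/mol, to B3LYP-D3(BJ)/def2-SVP, 2.2 kcal/mol. Eight of ten of the 31 steps of its class computed alike show a move between -11.5 kcal/mol and -5.6 kcal/mol, with a median of -6.4 kcal/mol: this step lies inside that span. Add the class's median to a barrier at B3LYP/def2-SVP: in eight of ten or more of these steps the sum lay within 5.1 kcal/mol of the barrier at B3LYP-D3(BJ)/def2-SVP; on a next step of the class allow for as much. On this step itself 8.7 kcal/mol with the median added gives 2.3 kcal/mol, 0.1 kcal/mol from the 2.2 kcal/mol at B3LYP-D3(BJ)/def2-SVP: within that allowance; without the median added the miss is 6.5 kcal/mol; this step is itself among the 31 steps counted.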